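Which carbon of the triple bond ends up on the carbonyl carbon when this ketene adds to this alkyne?

Let us begin with what the two paths share. Both start from the same pair of molecules, the ketene `O=[C:8]=[C:9](Cl)Cl` and the alkyne `C1COC(C[C:7]#[CH:3])O1`. In the ketene, C8 is the carbonyl carbon and C9 carries the two chlorines. In the alkyne, C3 is the end that carries hydrogen, and C7 is the carbon that carries the side chain. That side chain is a methylene group joined to a five-membered ring with two oxygens. On either path two new carbon-carbon bonds form, and the ring with the two oxygens stays as drawn. Each product is a four-membered ring holding a ketone and a double bond. On both paths C9-C8 drops to a single bond, and the triple bond of the alkyne ends as the double bond of the new ring.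

Now the fork. It lies in how the two alkyne carbons pair up with the two ketene carbons. On the substituted carbon to carbonyl carbon path, drawn as `O=[C:8]=[C:9](Cl)Cl.C1COC(C[C:7]#[CH:3])O1>>O=[C:8]1[C:9](Cl)(Cl)[CH:3]=[C:7]1CC1OCCO1`, C8-C7 and C9-C3 form. The product is `O=C1C(CC2OCCO2)=CC1(Cl)Cl`, with the side chain on the ring carbon bonded to the carbonyl carbon. On the unsubstituted carbon to carbonyl carbon path, drawn as `O=[C:8]=[C:9](Cl)Cl.C1COC(C[C:7]#[CH:3])O1>>O=[C:8]1[C:9](Cl)(Cl)[C:7](CC2OCCO2)=[CH:3]1`, C8-C3 and C9-C7 form. The product is `O=C1C=C(CC2OCCO2)C1(Cl)Cl`, with the side chain on the ring carbon bonded to the carbon with the two chlorines.

That leaves some questions open. How far has each new bond come at each transition state? How high is each barrier? What sets the two transition states apart? One definition will help along the way: by bond order is meant the Wiberg bond order in the IAO basis, at B3LYP-D3(BJ)/def2-SVP.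

Take the path through C8-C7 to begin with. Its optimised saddle point shows 2.76 Å for C9-C3 and 1.72 Å for C8-C7 at the transition state of the substituted carbon to carbonyl carbon path. C8-C7 has covered 56% of the way to its product bond order, and C9-C3 has covered 15% of the way to its product bond order.

Now for the other pairing. The optimised structure here has 2.95 Å for C9-C7 and 1.85 Å for C8-C3 at the transition state of the unsubstituted carbon to carbonyl carbon path. C8-C3 has covered 43% of the way to its product bond order, and C9-C7 has covered 7% of the way to its product bond order.

With both saddle points in view, we can turn to energies. Unless the sentence names something else, read every energy as electronic energy at ωB97M-V/def2-TZVP on geometries from B3LYP-D3(BJ)/def2-SVP in the gas phase and every barrier as measured from the separated molecules. How high are the two barriers, counted from the common zero? In the calculation, going from the unsubstituted carbon to carbonyl carbon path to the substituted carbon to carbonyl carbon path raises the barrier in electronic energy above the separated molecules at ωB97M-V/def2-TZVP//B3LYP-D3(BJ)/def2-SVP in the gas phase by 8.4 kcal/mol, from 11.1 kcal/mol to 19.5 kcal/mol. The unsubstituted carbon to carbonyl carbon path is favoured over the substituted carbon to carbonyl carbon path, of the paths computed.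

What, then, can we say when the two transition states stand side by side? Where does each one sit along its path? The transition state is early in both paths. How do the two forming bonds compare in each structure? C9-C3 at the transition state of the substituted carbon to carbonyl carbon path, 2.76 Å, is longer than C8-C7, 1.72 Å, and C9-C7 at the transition state of the unsubstituted carbon to carbonyl carbon path, 2.95 Å, is longer than C8-C3, 1.85 Å. Which bond has come further on each path? At the transition state of the substituted carbon to carbonyl carbon path, C9-C3 is less advanced than C8-C7, and at the transition state of the unsubstituted carbon to carbonyl carbon path, C9-C7 is less advanced than C8-C3.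

How do the two products compare? For these two rings, the reaction energy in electronic energy between the separate, relaxed molecules of the two sides at ωB97M-V/def2-TZVP//B3LYP-D3(BJ)/def2-SVP in the gas phase on the unsubstituted carbon to carbonyl carbon path, -57.5 kcal/mol, and that on the substituted carbon to carbonyl carbon path, -57.0 kcal/mol, are about the same.

One more pair of barriers remains for you to set beside the gap above: the barrier in electronic energy above the separated molecules at B3LYP-D3(BJ)/def2-SVP in the gas phase on the unsubstituted carbon to carbonyl carbon path, 3.9 kcal/mol, is lower than that on the substituted carbon to carbonyl carbon path, 13.0 kcal/mol.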